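I start with the bonds in `N#Cc1ccc(-c2cn[c:2]([N:5]=[N+:9]=[N-:3])[n:4]c2)cc1>>N#Cc1ccc(-c2cn[c:2]3[n:5][n:9][n:3][n:4]3c2)cc1`. One bond has to be made: N4-N3. None has to break. I commit to that list and read the atoms one by one. C2 is a ring carbon, and it carries the azide chain through N5. The chain runs on from N5 to N9 and ends at N3. As drawn, N9 has a formal plus charge and N3 a formal minus charge. N3 has one neighbour on the left side, N9. On the right side it has two, N9 and N4. N4 is a ring nitrogen beside C2. On the left it has two neighbours, C2 and a ring carbon with a hydrogen. On the right it has a third, N3. C2-N5 and N9-N3 are connections on both sides, and I keep them on my list.

Next, the rings. The left side has a six-membered ring with two nitrogens. The carbon across that ring from the azide carries a phenyl ring, and the phenyl ring holds a cyano group. The right side keeps both rings and adds a five-membered ring of four nitrogens and one carbon, fused to the six-membered ring. It has no formal charges as drawn.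

The step drawn here, read from left to right, is an azide-tetrazole ring closure.

Three things are open, and I take them one at a time. I fix my scale for energies. Barriers are counted from the minimum at the reactant end of the path; unless something else is named they are given in electronic energy, in the gas phase, at B3LYP-D3(BJ)/def2-SVP. I fix my scale for bonds as well. The bond orders are of Wiberg's kind, in the IAO basis.

I now look at N4-N3. Where does the transition state lie? The transition state lies at 49% of the stretch of the path in which the bonds change. Judged by how far the bond changes have come, the transition state is early. I stay with N4 and N3 there. 49% into the stretch of the path in which the bonds change, the electronic energy at B3LYP-D3(BJ)/def2-SVP in the gas phase stands at 25.3 kcal/mol above the minimum at the reactant end of the path; N4-N3 is 1.93 Å long (bond order 0.48).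

How high is the barrier? The calculation gives a barrier of 25.3 kcal/mol in electronic energy above the minimum at the reactant end of the path at B3LYP-D3(BJ)/def2-SVP in the gas phase. Beside it stands a barrier of 24.4 kcal/mol in electronic energy above the minimum at the reactant end of the path at ωB97M-V/def2-TZVP//B3LYP-D3(BJ)/def2-SVP in the gas phase.

How many stages does the path have? Along the path the bonds change in one stage.

I turn to N4-N3 once more. 97% into the stretch of the path in which the bonds change, the electronic energy at B3LYP-D3(BJ)/def2-SVP in the gas phase stands at 11.9 kcal/mol above the minimum at the reactant end of the path; N4-N3 is 1.43 Å long (bond order 1.10). At 97% of that stretch the path is not yet at its end: the energy there lies 4.7 kcal/mol above the minimum at the product end of the path. The step comes out with a 7.2 kcal/mol reaction energy in electronic energy between the minima at the two ends of the path at B3LYP-D3(BJ)/def2-SVP in the gas phase.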